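Read off the drawing, the groups at the reacting atoms number three, all of them on nitrogen: `C/[N:1]=[N+:7](\C)[N-:5]c1ccccc1.[CH2:6]=[CH2:8]>>C[N:1]1[N:7](C)[N:5](c2ccccc2)[CH2:8][CH2:6]1`. As drawn, from left to right, this step is a 1,3-dipolar cycloaddition of an azimine to an alkene.

The azimine `C/[N:1]=[N+:7](\C)[N-:5]c1ccccc1` is an open chain of three nitrogen atoms, running N1, N7, N5. N1 is a terminal nitrogen: it carries a methyl group and is joined to N7 by a double bond. N7 is the central nitrogen: it carries the second methyl group and the formal positive charge. N5 is the other terminal nitrogen: it carries a phenyl group and the formal negative charge, and a single bond joins it to N7. The two ends of the chain thus differ as drawn, with a methyl group at N1 and a phenyl group at N5.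

The alkene `[CH2:6]=[CH2:8]` is ethene, and it bears no substituent at all. C6 and C8 are methylene ends, each with two hydrogens, joined by a double bond. Their labels alone tell them apart in the reactant; the distinction comes from the nitrogen that each one meets. C6 meets N1, the end with the methyl group, and C8 meets N5, the end with the phenyl group.

The product `C[N:1]1[N:7](C)[N:5](c2ccccc2)[CH2:8][CH2:6]1` is a saturated ring of five atoms, three nitrogens and two carbons, and it is drawn with no formal charge. Going round it, one passes N1, N7, N5, C8 and C6, and returns to N1. Each of the three substituents stays on its own nitrogen: methyl on N1, methyl on N7, phenyl on N5.

Two bonds form, N1-C6 and N5-C8. N1-N7 drops to a single bond, and C6-C8 drops to a single bond. N7-N5 is drawn as a single bond on both sides of the arrow. Every pair of atoms bonded on the left is still bonded on the right, so the drawing shows two new bonds and no lost one. In the calculation, the reacting atoms form a ring of five atoms at the saddle point.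

A bond's progress is the share made of its change in Wiberg bond order from end to end of the path; the energies, electronic, in the gas phase, at B3LYP-D3(BJ)/def2-SVP, count from the complex of the two partners. 12.3 kcal/mol up to the saddle point, -35.8 kcal/mol from end to end of the path. The saddle point has N1-C6 at 2.13 Å (bond order 0.38) and N5-C8 at 2.14 Å (bond order 0.36). At the saddle point the two forming bonds have come 38% of their way on the mean; its class, 45 steps computed alike, has a median of 39%, with eight of ten from 35% to 41%: this step lies inside that span. Up to a reaction energy of -26.9 kcal/mol, their median, these steps make up the more downhill half, with saddle points at a median of 38%; the other half at 40%: in this class the bonds have come less far at the saddle points of the more downhill steps; this step is of the more downhill half. Taken class by class, 87 classes computed alike: the classes' saddle points lie at a median of 27% in the third with the most downhill median reaction energies (-107.9 kcal/mol to -31.5 kcal/mol), 39% in the middle third, 51% in the third at the uphill end (-9.5 kcal/mol to +39.7 kcal/mol); this step's class, at -26.9 kcal/mol, belongs to the middle third; for related steps textbooks know this direction, the more downhill the earlier the saddle point, as the Hammond postulate.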